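What the forecaster could see was the pair of drawn reactants, `C/[N:6]=[NH+:4]\[C-:3](C)O` and `[H][H]`, the drawn product `C[NH:6][NH:4][CH:3](C)O`, and the list of the bonds that change. What it could not see was any energy, any length or any bond order of the calculation. As drawn, the first reactant carries a formal negative charge on C3 and a formal positive charge on N4. C3 bears a hydroxyl group and a methyl group, and N6 bears a methyl group. Between reactants and product, C3-Ha forms, N6-Hb forms, and Ha-Hb breaks. The reacting atoms make a ring of five atoms at the transition state.

The forecaster reasoned that the hydroxyl group on the carbon terminus would push electron density toward it, and that this should bring the barrier down against an unsubstituted parent. It thought that the methyl group at the nitrogen end and the proton on the central nitrogen would roughly cancel each other. The forecaster argued that the hydrogen molecule should be a reluctant partner because its bond is strong and its orbitals are compact, so that the barrier would not be small. The forecaster judged that the product would be strongly preferred in energy, since two new sigma bonds were thought to replace the bond of the hydrogen molecule and a weak pi bond. From that large release of energy it inferred an early transition state. Accordingly the forecaster expected a bond between the two hydrogen atoms stretched only a little, and it expected the new bond from nitrogen to hydrogen to be still long.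

The energies are electronic energies at B3LYP-D3/TZVP in the gas phase, each side as the set optimised it, each molecule on its own: the energies and the saddle point come from the RGD1 data set, which assigned the saddle point to this reaction with a trained classifier and reports no path followed from it at a DFT level. Ours are the bond orders (Wiberg, IAO basis) and the IAO charges, at B3LYP-D3(BJ)/def2-SVP on the set's geometries.

The geometry of the saddle point comes before the energies. In the optimised structure the bond of the hydrogen molecule appears as Ha-Hb measuring 0.92 Å at the transition state; the forecast of 0.95 Å for Ha-Hb is 0.03 Å longer than the calculated value and counts as a hit. At the nitrogen terminus the same structure has N6-Hb measuring 1.51 Å. For this contact, the forecast of 1.45 Å for N6-Hb is 0.06 Å shorter than the calculated value and counts as a hit. The carbon terminus shows C3-Ha measuring 1.86 Å, a length on which no commitment was made.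

The bond orders describe the same picture in another currency. On the share of each bond's change: Ha-Hb stands at 39% of its change in bond order, and N6-Hb stands at 38% of its change in bond order. At the transition state, Ha-Hb and N6-Hb are about equally far along. For the carbon end, C3-Ha stands at 28% of its change in bond order at the transition state. Averaged, the three forming and breaking bonds have made 35% of their change in bond order on average. On the position of the saddle point between the two sides, the blind forecast that the transition state would be early holds: the transition state is early.

The energies remain. The calculation finds a -50.2 kcal/mol reaction energy. For the back reaction there is a reverse barrier above the product that comes to 69.1 kcal/mol. In the forward direction the computed result is an 18.8 kcal/mol barrier above the separate reactants. The blind forecast of 25.0 kcal/mol for the barrier lies 6.2 kcal/mol over the calculated value.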